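I start with what is drawn. One reactant is `[CH:5]#[N+:1][CH2-:6]`. C5 carries one hydrogen and is triple-bonded to N1, which bears the formal plus charge. N1 carries no hydrogen. C6 is a methylene end on N1, and it bears the formal minus charge. So hydrogen is all that sits on C5 and C6. The other reactant is `COC(C[C:9]#[CH:8])OC`. C8 is the terminal alkyne carbon and carries one hydrogen. C9 carries no hydrogen; it carries the chain. That chain is a methylene group and then a carbon with two methoxy groups. Two bonds separate C9 from that carbon. The two ends of the alkyne differ, then: hydrogen on C8, chain on C9.

What can happen? Two new carbon-carbon bonds must form, and both paths start from the same two molecules. C5 and C6 each need an alkyne carbon, and I see two ways to pair them. Path 1 is `[CH:5]#[N+:1][CH2-:6].COC(C[C:9]#[CH:8])OC>>COC(C[C:9]1=[CH:8][CH:5]=[N:1][CH2:6]1)OC`. There C5-C8 forms and C6-C9 forms. Path 2 is `[CH:5]#[N+:1][CH2-:6].COC(C[C:9]#[CH:8])OC>>COC(C[C:9]1=[CH:8][CH2:6][N:1]=[CH:5]1)OC`. There C5-C9 forms and C6-C8 forms. Same atoms, same count of new bonds, another pairing. The products are `COC(C[C:9]1=[CH:8][CH:5]=[N:1][CH2:6]1)OC` and `COC(C[C:9]1=[CH:8][CH2:6][N:1]=[CH:5]1)OC`. Each has a five-membered ring with one nitrogen in it. I walk round the ring of path 1: C9, C8, C5, N1, C6, back to C9. I walk round the ring of path 2: C9, C8, C6, N1, C5, back to C9. On path 1 the chain-bearing C9 ends up bonded to C6. On path 2 it ends up bonded to C5. The two alkyne carbons are drawn double-bonded in both products, and the C5-N1 triple bond has also dropped to a double bond.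

What would one expect from the structures alone? The forecaster reasoned that the occupied frontier orbital of the electron-rich dipole would pair with the empty one of the alkyne. It reasoned that the alkyl chain on C9 would push the alkyne's orbital coefficient toward C8. The forecaster thought that the bending dipole would develop its larger lobe on C5. The best overlap should then pair C5 with C8 and C6 with C9. The forecaster expected that path 1 would have the lower barrier.

What follows is electronic energy at ωB97M-V/def2-TZVP on geometries from B3LYP-D3(BJ)/def2-SVP in the gas phase, with each barrier counted from the separated molecules, wherever nothing else is named. The blind forecast that path 1 would have the lower barrier does not hold: the barrier in electronic energy above the separated molecules at ωB97M-V/def2-TZVP//B3LYP-D3(BJ)/def2-SVP in the gas phase on path 1, 9.6 kcal/mol, and that on path 2, 9.0 kcal/mol, are about the same.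

Now I go to the two saddle points and take the new bonds pair by pair. Bond orders are Wiberg bond orders in the IAO basis, at B3LYP-D3(BJ)/def2-SVP. I begin with path 1. C5-C8 has covered 20% of the way to its product bond order at the transition state of path 1, and C6-C9 has covered 20% of the way to its product bond order. At the transition state of path 1, C6-C9 and C5-C8 are about equally far along. I turn to path 2 and its own pair. C5-C9 has covered 19% of the way to its product bond order at the transition state of path 2, and C6-C8 has covered 21% of the way to its product bond order.

Where on the path do these saddle points stand? The transition state is early in both paths. How do the two paths compare in the change their forming bonds have made? The two paths are about the same in the mean share of their change in bond order that the two forming bonds have made and the synchronicity, all at the transition state. What differs is the pairing of atoms that I drew at the start.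

Now I set the two barriers side by side. The barrier in electronic energy above the separated molecules at ωB97M-V/def2-TZVP//B3LYP-D3(BJ)/def2-SVP in the gas phase of path 2 and that of path 1 lie 0.6 kcal/mol apart, which counts as about the same. I commit to that and write it down: path 2 and path 1 lie too close to name a winner.

What about the two rings as products? C9 has a different neighbour in each of them. The reaction energy in electronic energy between the separate, relaxed molecules of the two sides at ωB97M-V/def2-TZVP//B3LYP-D3(BJ)/def2-SVP in the gas phase on path 1, -95.8 kcal/mol, and that on path 2, -95.4 kcal/mol, are about the same.

One pair of numbers remains, from the level of the geometries. The barrier in electronic energy above the separated molecules at B3LYP-D3(BJ)/def2-SVP in the gas phase on path 1, 7.4 kcal/mol, and that on path 2, 7.0 kcal/mol, are about the same.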